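Seeing `CCCC[S:8]C.N#C[CH2:5][Br:6]>>CCCC[S@@+:8](C)[CH2:5]C#N.[Br-:6]`, the forecaster thought the cyano group on C5 would be the key substituent. As drawn, from left to right, this step is a bimolecular alkylation of a sulfide by an alkyl halide to a sulfonium salt. Partner A is `CCCC[S:8]C`, which bears S8, and partner B is `N#C[CH2:5][Br:6]`, which bears C5 and Br6. S8 carries a butyl group and a methyl group, and C5 carries the cyano group and Br6. S8-C5 forms in this step and C5-Br6 breaks, so S8 ends up with a formal positive charge and bromine leaves as the anion.

The forecaster reasoned that the cyano group would speed the attack at C5. It argued that the pi system of that group should spread the partial negative charge building on C5 at the transition state. Bromide should be a good leaving group. The sulfur of partner A should be a soft and polarizable attacker well matched to the soft carbon C5. The butyl and methyl groups on S8 were expected to leave the approach open. The forecaster concluded that these features should bring the barrier down from that of a plain primary alkyl bromide.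

For the geometry, the forecaster reasoned that a soft third-row attacker should leave both partial bonds considerably stretched. It guessed that S8-C5 and C5-Br6 would be equal in length at the transition state. The forecaster judged that bond breaking and bond forming should be comparably advanced and that charge separation should be only partly developed, so the transition state should lie centrally along the path.

Now the computed path, shape of it first. The path has a single stage. The saddle point has a single imaginary frequency of 412i cm-1.

Geometry next, with the bond that breaks and then the new bond. The optimised structures have C5-Br6 at 1.98 Å at the reactant end of the path and C5-Br6 at 2.50 Å at the transition state. The forecast of 2.45 Å for C5-Br6 came out 0.05 Å too short, which counts as a hit. For the new bond, the computed structures have S8-C5 at 1.83 Å at the product end of the path and S8-C5 at 2.48 Å at the transition state. The forecast of 2.45 Å for S8-C5 came out 0.03 Å too short, which counts as a hit. The three reacting atoms make an angle S8-C5-Br6 of 171° at the transition state.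

How far have the two bonds come at the saddle point? Definitions for later: the charges are IAO charges and the bond orders are of Wiberg's kind, in the IAO basis, at B3LYP-D3(BJ)/ma-def2-SVP (with p functions on hydrogen). The saddle point carries an S8-C5 bond order of 0.38 at the transition state and a C5-Br6 bond order of 0.44. S8-C5 stands at 39% of its change in bond order, and C5-Br6 stands at 54% of its change in bond order. On average the two forming and breaking bonds stand at 47% of their change in bond order. The calculation also has a synchronicity of 0.84 at the transition state. The blind forecast that the transition state would be central holds: this is a central transition state.

What about the charge? Partner A has given up 0.42 e of charge at the transition state, and partner B has taken up 0.42 e of charge at the transition state. The sulfur end shows a charge of 0.04 e on S8 at the reactant end of the path beside a charge of 0.33 e on S8 at the transition state. The bromine end shows a charge of -0.05 e on Br6 at the reactant end of the path beside a charge of -0.54 e on Br6 at the transition state. For the frontier orbitals, the gap from the HOMO of partner A to the LUMO of partner B at B3LYP-D3(BJ)/ma-def2-SVP (with p functions on hydrogen), 4.4 eV, is smaller than the gap from the HOMO of partner B to the LUMO of partner A at B3LYP-D3(BJ)/ma-def2-SVP (with p functions on hydrogen), 8.5 eV.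

Energies now, and a note to self on what they mean: what follows is enthalpy at ωB97M-V/def2-TZVP on geometries from B3LYP-D3(BJ)/ma-def2-SVP (with p functions on hydrogen) in a conductor-like polarizable continuum model of acetonitrile wherever nothing else is named, with each barrier counted from the complex of the two partners; the geometries were optimised in that medium too. What does it cost to bring the two partners into their saddle-point shapes? The electronic distortion energy of partner B at B3LYP-D3(BJ)/ma-def2-SVP (with p functions on hydrogen) in a conductor-like polarizable continuum model of acetonitrile, 24.3 kcal/mol, is larger than that of partner A, 0.4 kcal/mol. Their contact brings an electronic interaction energy of -16.1 kcal/mol between the two distorted partners at the transition state at B3LYP-D3(BJ)/ma-def2-SVP (with p functions on hydrogen) in a conductor-like polarizable continuum model of acetonitrile. The step as a whole carries a reaction energy in enthalpy between the minima at the two ends of the path at ωB97M-V/def2-TZVP//B3LYP-D3(BJ)/ma-def2-SVP (with p functions on hydrogen) in a conductor-like polarizable continuum model of acetonitrile that comes to -8.9 kcal/mol. How high is the saddle point, functional by functional? With the saddle point and the minima on both sides kept as optimised at B3LYP-D3(BJ)/ma-def2-SVP (with p functions on hydrogen), the barrier in enthalpy above the complex of the two partners in a conductor-like polarizable continuum model of acetonitrile comes to 11.7 kcal/mol at B3LYP-D3(BJ)/ma-def2-SVP (with p functions on hydrogen), 11.3 kcal/mol at B3LYP-D3(BJ)/def2-TZVP, 14.0 kcal/mol at PBE0-D3(BJ)/def2-TZVP, 19.9 kcal/mol at ωB97X-D/def2-TZVP and 19.9 kcal/mol at ωB97M-V/def2-TZVP. The blind forecast of 15.0 kcal/mol for the barrier in enthalpy above the complex of the two partners at ωB97M-V/def2-TZVP//B3LYP-D3(BJ)/ma-def2-SVP (with p functions on hydrogen) in a conductor-like polarizable continuum model of acetonitrile came out 4.9 kcal/mol too low.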